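`FC(F)(F)[C:6]#[N+:5][O-:7].CN(c1ccccc1)[C:8]#[N:2]>>CN(c1ccccc1)[c:8]1[o:7][n:5][c:6](C(F)(F)F)[n:2]1`

`FC(F)(F)[C:6]#[N+:5][O-:7].CCN(C)[C:8]#[N:2]>>CCN(C)[c:8]1[o:7][n:5][c:6](C(F)(F)F)[n:2]1`

Each of the two reactions drawn here, read from left to right, is a 1,3-dipolar cycloaddition of a nitrile oxide to a cyano group.

One group separates the two reactions: the phenyl member carries a phenyl group where the ethyl member carries an ethyl group. In each reaction this group stands on the amino nitrogen, which also bears a methyl group and is bonded to C8 of the cyano group. The changed group therefore lies further off from the reacting atoms: the amino nitrogen stands between it and C8, and that nitrogen itself keeps the same bonds from reactant to product as drawn. The other reactant is the same molecule in both members, a nitrile oxide with the atom chain C6, N5, O7. Its C6 bears a trifluoromethyl group, N5 has the formal positive charge and O7 the formal negative charge. In both members two bonds form: C6-N2 joins the carbon of the nitrile oxide to the nitrogen of the cyano group, and O7-C8 joins the oxygen of the nitrile oxide to the carbon of the cyano group. No bond breaks as drawn. C6-N5, triple in the nitrile oxide, drops to a double bond in the ring, and N2-C8, triple in the cyano group, drops to a double bond as well. Each product is a five-membered ring running from O7 through N5, C6, N2 and C8 back to O7, uncharged as drawn, with the trifluoromethyl group on C6 and the amino nitrogen on C8.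

Gaps of 1.0 kcal/mol or less are left uncalled; no structure is optimised anew in the solvent model: the geometries are the gas-phase ones; all barriers here are electronic energies from one level, B3LYP-D3(BJ)/def2-SVP; a barrier means, for both members, the height above the separated molecules.

In the gas phase the calculation gives 8.1 kcal/mol for the phenyl member and 6.7 kcal/mol for the ethyl member: the ethyl member has the lower one, by 1.4 kcal/mol.

For the phenyl member the barrier in a conductor-like polarizable continuum model of toluene is 10.2 kcal/mol, for the ethyl member it is 8.6 kcal/mol: the two lie 1.6 kcal/mol apart, and the ethyl member has the lower barrier.

The barriers move by +2.1 kcal/mol for the phenyl member and by +1.9 kcal/mol for the ethyl member between the gas phase and the conductor-like model of toluene: the gap (the ethyl member's barrier less the phenyl member's) goes from -1.4 kcal/mol to -1.6 kcal/mol and so moves by 0.2 kcal/mol.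

Over 60 counted pairs, made of 45 reactions of this class, barriers move by 2.1 kcal/mol in the median, gaps by 0.1 kcal/mol, each taken without its sign; in eight of ten pairs the gap moves by 0.4 kcal/mol at most; of the 44 pairs whose gap is called in the gas phase, the order is kept in the conductor-like model of toluene by 42, turned round by none and too close to call for 2; this pair is among those counted.

As for a further pair of this class, carry the gap over from the gas phase to the conductor-like model of toluene unchanged and allow 0.4 kcal/mol, which covers eight cases of ten; a single barrier is another matter: its median move, 2.1 kcal/mol, is at least twice the gap's, 0.1 kcal/mol; what is counted is how the change of medium carries through a pair, not the error of the continuum model.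

This pair's own move of the gap, 0.2 kcal/mol, lies within the 0.4 kcal/mol of eight in ten; the order of the two holds, with the ethyl member the lower in the gas phase as in the conductor-like model of toluene.

How often such an estimate holds was counted on some computed cases of the class; for further cases it may hold less often.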